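Look at what sits on the reacting atoms in `O=[N+]([O-])/[CH:3]=[CH:9]/[CH:8]=[CH2:6].Fc1c(F)c(F)c(C[CH:1]=[O:2])c(F)c1F>>O=[N+]([O-])[C@H:3]1[CH:9]=[CH:8][CH2:6][O:2][C@@H:1]1Cc1c(F)c(F)c(F)c(F)c1F`. C3 carries the nitro group and is double-bonded to C9, while C6 is a bare methylene end, double-bonded to C8. C1 is the aldehyde carbon, double-bonded to O2, and a methylene links it to the pentafluorophenyl ring. Two bonds form, C3-C1 and C6-O2. C3-C9, C8-C6 and C1-O2 each drop to a single bond, and C9-C8 rises to a double bond. The product has a six-membered ring that holds O2.

The step drawn here, read from left to right, is a hetero-Diels-Alder reaction of a diene with a heterodienophile.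

What might you foresee from the drawing alone? The forecaster reasoned that the nitro group would strip the diene of electron density. It reasoned that a carbonyl would need an electron-rich diene. The pentafluorophenylmethyl substituent was thought to add nothing to the donor ability of the aldehyde. The forecaster expected a weak orbital match between two electron-poor partners. It expected the climb to be paid for largely by distortion. For the overall energy, the forecaster reasoned that two pi bonds turning into two sigma bonds should give a clear gain. It expected the lost conjugation of the nitro group with the diene to reduce that gain.

How high is the climb? We need a convention for that: the setting, unless another is named: electronic energy, ωB97M-V/def2-TZVP//B3LYP-D3(BJ)/def2-SVP, the gas phase, with a barrier measured from the separated molecules. This step's numbers are for its exo transition state, which lies above the endo one. You get a 24.5 kcal/mol barrier at ωB97M-V/def2-TZVP//B3LYP-D3(BJ)/def2-SVP in the gas phase, in electronic energy, above the separated molecules.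

The blind forecast of 32.0 kcal/mol for the barrier in electronic energy above the separated molecules at ωB97M-V/def2-TZVP//B3LYP-D3(BJ)/def2-SVP in the gas phase turned out 7.5 kcal/mol too high.

Now go through the kinds of energy. With zero-point energy you reach a 26.6 kcal/mol barrier at ωB97M-V/def2-TZVP//B3LYP-D3(BJ)/def2-SVP in the gas phase, in electronic energy with zero-point energy, above the separated molecules. The enthalpy of activation is the heat content of the transition state minus that of the starting point, where heat content means electronic energy plus zero-point energy, thermal energy and the pressure-volume term. Next comes a 25.6 kcal/mol barrier at ωB97M-V/def2-TZVP//B3LYP-D3(BJ)/def2-SVP in the gas phase, in enthalpy, above the separated molecules. Free energy takes you to a 41.2 kcal/mol barrier at ωB97M-V/def2-TZVP//B3LYP-D3(BJ)/def2-SVP in the gas phase, in free energy (harmonic, 1 atm), above the separated molecules. With the low modes after Grimme you reach a 42.0 kcal/mol barrier at ωB97M-V/def2-TZVP//B3LYP-D3(BJ)/def2-SVP in the gas phase, in free energy (low modes after Grimme, 1 atm), above the separated molecules. At the other standard state, the harmonic figure is a 39.3 kcal/mol barrier at ωB97M-V/def2-TZVP//B3LYP-D3(BJ)/def2-SVP in the gas phase, in free energy (harmonic, 1 M), above the separated molecules, and the low-mode figure is a 40.2 kcal/mol barrier at ωB97M-V/def2-TZVP//B3LYP-D3(BJ)/def2-SVP in the gas phase, in free energy (low modes after Grimme, 1 M), above the separated molecules.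

From where do you count? Every barrier so far starts from the separated molecules. Now move the zero to the complex that the partners form. The saddle point then shows a 29.7 kcal/mol barrier at ωB97M-V/def2-TZVP//B3LYP-D3(BJ)/def2-SVP in the gas phase, in electronic energy, above the complex of the two partners. Its free-energy counterpart is a 33.3 kcal/mol barrier at ωB97M-V/def2-TZVP//B3LYP-D3(BJ)/def2-SVP in the gas phase, in free energy (harmonic, 1 atm), above the complex of the two partners. Counted from the complex of the two partners the barrier in electronic energy at B3LYP-D3(BJ)/def2-SVP in the gas phase is 9.1 kcal/mol higher than counted from the separated molecules. One caution: in a basis of this size each partner borrows the other's basis functions once the two are close, which lowers the complex and the transition state by a few kcal/mol against the separated molecules (basis-set superposition).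

Where does the step lead? The step shows a -21.4 kcal/mol reaction energy at ωB97M-V/def2-TZVP//B3LYP-D3(BJ)/def2-SVP in the gas phase, in electronic energy, between the minima at the two ends of the path. The path has a -16.4 kcal/mol reaction energy at B3LYP-D3(BJ)/def2-SVP in the gas phase, in electronic energy, between the minima at the two ends of the path. The product stands at a -27.9 kcal/mol reaction energy at ωB97M-V/def2-TZVP//B3LYP-D3(BJ)/def2-SVP in the gas phase, in electronic energy, between the separate, relaxed molecules of the two sides.

The blind forecast of -14.0 kcal/mol for the reaction energy in electronic energy between the separate, relaxed molecules of the two sides at ωB97M-V/def2-TZVP//B3LYP-D3(BJ)/def2-SVP in the gas phase turned out 13.9 kcal/mol too high.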